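Which bonds have to be made and broken between the labelled atoms in `CC[CH:8]=[C:2]=O.C[C:3](C)=[C:7]=O>>CC[C@H:8]1[C:2](=O)[C:3](C)(C)[C:7]1=O`, and what sits at each reacting atom on the two sides?

The step drawn here, read from left to right, is a [2+2] cycloaddition of two ketenes to a cyclobutane-1,3-dione.

Two bonds have to be made, C8-C7 and C2-C3. No bond breaks as drawn: C8-C2 drops to a single bond, and C3-C7 drops to a single bond. One reactant, `CC[CH:8]=[C:2]=O`, is ethylketene. Its C8 carries an ethyl group and one hydrogen and is double-bonded to C2, and C2 is double-bonded to an oxygen atom. The other reactant, `C[C:3](C)=[C:7]=O`, is dimethylketene. Its C3 carries two methyl groups and is double-bonded to C7, and C7 is double-bonded to an oxygen atom. The product, `CC[CH:8]1[C:2](=O)[C:3](C)(C)[C:7]1=O`, is a dione with a four-membered carbocyclic ring. Each new bond joins the carbonyl carbon of one ketene to the substituted end of the other: C8 of the ethylketene to C7, and C3 of the dimethylketene to C2. In the product, C2 and C7 are the carbonyl carbons. C8 is bonded to both of them and carries the ethyl group and a hydrogen, while C3 is also bonded to both of them and carries the two methyl groups.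

Electronic energies in the gas phase are used throughout; by reaction energy is meant the difference between the separate, relaxed molecules of the two sides; the geometries come from B3LYP-D3(BJ)/def2-SVP and stay the same at both levels. This step's reaction energy reads -32.1 kcal/mol at B3LYP-D3(BJ)/def2-SVP and -25.2 kcal/mol at B3LYP-D3(BJ)/def2-TZVP, a shift of +6.9 kcal/mol. In this class, with 52 steps counted, shifts run from +6.0 kcal/mol to +8.0 kcal/mol in eight cases of ten, with a median of +6.9 kcal/mol; this step is among those counted and lies inside that span. Given a further step of the class, the reaction energy at B3LYP-D3(BJ)/def2-TZVP is estimated as the one at B3LYP-D3(BJ)/def2-SVP plus 6.9 kcal/mol, with a margin of 1.1 kcal/mol, as far as that span reaches from the median; the margin tells how well the one level can stand in for the other in this class, not how accurate either is. On this step -32.1 kcal/mol plus 6.9 kcal/mol gives -25.2 kcal/mol, which is the value computed at B3LYP-D3(BJ)/def2-TZVP to the tenth. On the same geometries the more reliable ωB97M-V/def2-TZVP gives this step a reaction energy of -32.5 kcal/mol.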